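`C[C:9](C)=[C:1](N)/[N:4]=[CH:5]\C`

Question: what does replacing the hydrogen on C5 by an amino group do to the barrier of this four-atom ring closure, and what do the two transition states show?

Read the drawn structures. The hydrogen member is `C[C:9](C)=[C:1](N)/[N:4]=[CH:5]\C`, the amino member `C[C:9](C)=[C:1](N)/[N:4]=[C:5](\C)N`. In both, C9 carries two methyl groups, C1 carries an amino group, N4 links C1 to C5, and C5 carries a methyl group. The fourth place on C5 holds a hydrogen in one member and an amino group in the other. C5 is an atom that gains a bond: the new bond joins it to C9 and closes a ring of four atoms, as in `CC1N=C(N)C1(C)C` and `CC1(N)N=C(N)C1(C)C`. The varied group therefore sits directly on a reacting atom.

The forecaster reasoned that the lone pair of the amino group on C5 would delocalise into the neighbouring carbon-nitrogen double bond and stabilise the reactant. It reasoned that this stabilisation would be lost once C5 turns tetrahedral. The forecaster argued that two amino groups on one conjugated system would give no helpful polarisation. It also expected the closing bond to have to take up four substituents in the amino member, with added repulsion among nearby lone pairs. On both counts the forecaster expected the hydrogen member to have the lower barrier, by a moderate gap.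

For the energies, barriers are counted from the reactant as the data set optimised it on its own; unless something else is named they are given in electronic energy, in the gas phase, at B3LYP-D3/TZVP. The energies are the RGD1 data set's own, at B3LYP-D3/TZVP; the set assigned each saddle point to its reaction with a trained classifier and reports no path followed from any of them at a DFT level; bond orders and charges are ours, at B3LYP-D3(BJ)/def2-SVP on the data set's geometries. Which member comes first: the blind forecast that the hydrogen member would have the lower barrier does not hold: the barrier in electronic energy at B3LYP-D3/TZVP in the gas phase (above the reactant as the data set optimised it on its own) for the amino member, 31.0 kcal/mol, is lower than that for the hydrogen member, 37.7 kcal/mol. As to the size of the gap, the blind forecast of 5.0 kcal/mol for the gap by which the hydrogen member would lie below the other, both barriers taken in electronic energy at B3LYP-D3/TZVP in the gas phase (above the reactant as the data set optimised it on its own), came out 11.7 kcal/mol too large. Set from one member to the other, the barrier in electronic energy at B3LYP-D3/TZVP in the gas phase (above the reactant as the data set optimised it on its own) of the amino member lies 6.7 kcal/mol below that of the hydrogen member.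

Now the two transition states, in each of which the reacting atoms form a ring of four. The varied group stands on C5. The bond to ask about is the one that C5 makes to C9. For its length, C5-C9 at the transition state of the amino member, 2.20 Å, is shorter than C9-C5 at the transition state of the hydrogen member, 2.25 Å. A word on the measure used next: the bond orders are of Wiberg's kind, in the IAO basis, at B3LYP-D3(BJ)/def2-SVP on the data set's geometries. On how far this bond has come, the share of its change in bond order that C9-C5 has made at the transition state of the hydrogen member, 46%, and the share of its change in bond order that C5-C9 has made at the transition state of the amino member, 42%, are about the same. On the position of the saddle point, the transition state is central in both members.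

What remains is the energy balance between the two sides of each reaction: the reaction energy in electronic energy at B3LYP-D3/TZVP in the gas phase (between the molecules of the two sides, each as the data set optimised it on its own) for the hydrogen member, -1.6 kcal/mol, is lower than that for the amino member, 8.2 kcal/mol.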